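What can be trusted before any calculation? Only what is drawn: `CCOC(=O)[C:5]1=[C:9](C(=O)OC)[CH2:7][N:2]=[N:1][CH2:4]1>>CCOC(=O)[C:5]([C:9](C(=O)OC)=[CH2:7])=[CH2:4].[N:2]#[N:1]`. The ring of the reactant has six atoms, in the order C5, C9, C7, N2, N1 and C4. C4 and C7 are methylene carbons, each bonded to one nitrogen of the nitrogen-nitrogen double bond. C4 is bonded to C5, which carries an ethyl ester group, and C7 is bonded to C9, which carries a methyl ester group. C5 and C9 share the carbon-carbon double bond of the ring.

The two sides of the drawing also say what has to change. C7-N2 and C4-N1 break. C7-C9 rises to a double bond, as does C5-C4, and C9-C5 drops to a single bond. N1-N2 ends as the triple bond of dinitrogen.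

As drawn, from left to right, this step is a retro-Diels-Alder loss of dinitrogen from a 3,6-dihydropyridazine to a diene.

The drawing leaves two things open. How high is the barrier? And how far does that figure differ from one level of theory to another?

The saddle point and the minima on both sides were optimised at B3LYP-D3(BJ)/def2-SVP in the gas phase, and each other level here is a single point on those structures. For what comes now, barriers are counted from the reactant at its lowest located minimum; unless something else is named they are given in electronic energy, in the gas phase, at B3LYP-D3(BJ)/def2-SVP.

A careful reader asks for the shifts before trusting any barrier. Start with B3LYP/6-31G(d): in electronic energy in the gas phase, the change from B3LYP-D3(BJ)/def2-SVP to B3LYP/6-31G(d)//B3LYP-D3(BJ)/def2-SVP moves the barrier, counted from the reactant at its lowest located minimum, by 0.6 kcal/mol, which counts as about the same. Then take B3LYP-D3(BJ)/6-31G(d): in electronic energy in the gas phase, the change from B3LYP-D3(BJ)/def2-SVP to B3LYP-D3(BJ)/6-31G(d)//B3LYP-D3(BJ)/def2-SVP moves the barrier, counted from the reactant at its lowest located minimum, by 0.8 kcal/mol, which counts as about the same. What of M06-2X/def2-TZVP? In electronic energy in the gas phase, the change from B3LYP-D3(BJ)/def2-SVP to M06-2X/def2-TZVP//B3LYP-D3(BJ)/def2-SVP moves the barrier, counted from the reactant at its lowest located minimum, by 0.9 kcal/mol, which counts as about the same. And what of ωB97X-D/def2-SVP? In electronic energy in the gas phase, the change from B3LYP-D3(BJ)/def2-SVP to ωB97X-D/def2-SVP//B3LYP-D3(BJ)/def2-SVP raises the barrier, counted from the reactant at its lowest located minimum, by 5.6 kcal/mol.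

Now the barriers themselves, with the geometry's own level in front and the others in the same order. Keeping the structures of the saddle point and of the minima on both sides as B3LYP-D3(BJ)/def2-SVP gave them, the barrier in electronic energy above the reactant at its lowest located minimum in the gas phase is 10.0 kcal/mol at B3LYP-D3(BJ)/def2-SVP, 9.4 kcal/mol at B3LYP/6-31G(d), 9.2 kcal/mol at B3LYP-D3(BJ)/6-31G(d), 10.9 kcal/mol at M06-2X/def2-TZVP and 15.6 kcal/mol at ωB97X-D/def2-SVP.

What remains to be asked is the energy of the whole step, from the reactant to the diene and dinitrogen. The calculation arrives at a reaction energy of -31.1 kcal/mol in electronic energy between the separate, relaxed molecules of the two sides at B3LYP-D3(BJ)/def2-SVP in the gas phase. Next in the same order stands a reaction energy of -33.0 kcal/mol in electronic energy between the separate, relaxed molecules of the two sides at B3LYP/6-31G(d)//B3LYP-D3(BJ)/def2-SVP in the gas phase, and beside it a reaction energy of -29.9 kcal/mol in electronic energy between the separate, relaxed molecules of the two sides at B3LYP-D3(BJ)/6-31G(d)//B3LYP-D3(BJ)/def2-SVP in the gas phase. The remaining two entries are a reaction energy of -38.2 kcal/mol in electronic energy between the separate, relaxed molecules of the two sides at M06-2X/def2-TZVP//B3LYP-D3(BJ)/def2-SVP in the gas phase and a reaction energy of -30.2 kcal/mol in electronic energy between the separate, relaxed molecules of the two sides at ωB97X-D/def2-SVP//B3LYP-D3(BJ)/def2-SVP in the gas phase.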